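A: Take the left side of `COC(=O)[C:9]1=[CH:6][C@H:4]2[C:2](=O)[O:1][C@@H:11]1[C:3](C)=[C:7]2C(F)(F)F>>COC(=O)[c:9]1[cH:6][cH:4][c:7](C(F)(F)F)[c:3](C)[cH:11]1.O=[C:2]=[O:1]`. C9 bears the methyl ester, C7 the trifluoromethyl group and C3 a methyl group, while C2 is a carbonyl carbon bonded to C4 and to O1.

B: How is the skeleton joined?

A: C4 and C11 are the two bridgeheads, and each carries one hydrogen. Three bridges of two atoms link them: C6 and C9, C7 and C3, C2 and O1.

B: What has to go?

A: C4-C2 and C11-O1 break. Carbon dioxide leaves with C2 and O1, and O1-C2 rises to a double bond. The six carbons C9, C6, C4, C7, C3 and C11 remain as a benzene ring.

A: As drawn, from left to right, this step is a retro-Diels-Alder loss of carbon dioxide from the bicyclic adduct of a 2-pyrone and an alkyne.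

B: What would one expect from the structures alone?

A: The forecaster reasoned that both bonds would break in a single event through one saddle point. The forecaster expected C11-O1 to lead and C4-C2 to catch up past the transition state, since it judged the carbon-oxygen bond the weaker of the two. The forecaster also expected a central transition state. The forecaster inferred a barrier height from the bicyclic framework and the favourable formation of the benzene ring.

B: Then let us walk the path.

A: Two conventions are needed. By bond order is meant the Wiberg bond order in the IAO basis. Unless something else is named, an energy here is an electronic energy at B3LYP-D3(BJ)/def2-SVP in the gas phase, and a barrier is counted from the minimum at the reactant end of the path.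

B: Where do the two breaking bonds stand at the opening point?

A: For C4-C2 and C11-O1, 3% into the stretch of the path in which the bonds change, the electronic energy at B3LYP-D3(BJ)/def2-SVP in the gas phase stands at 5.7 kcal/mol above the minimum at the reactant end of the path; C4-C2 is 1.58 Å long (bond order 0.86), C11-O1 is 1.57 Å long (0.82).

B: Where does the transition state lie?

A: The transition state comes at 37% of the stretch of the path in which the bonds change.

B: And what kind of transition state is that?

A: The blind forecast that the transition state would be central holds: judged by how far the bond changes have come at the transition state, 41% on average (under 40% early, over 60% late), the transition state is central; the per cent of the stretch says where it lies on the way, which is another measure.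

B: Do C4-C2 and C11-O1 change together or one after the other?

A: C11-O1 is further along than C4-C2 at the transition state. On the sequence of the two bonds, the blind forecast that C11-O1 would change before C4-C2 along the path has the numbers leaning for it: they put C11-O1 ahead, though not by enough on every measure for a firm call.

B: How many stages are there?

A: The forecast that the path would run in one stage holds: the path runs in one stage.

B: How high is that saddle point?

A: One calculation gives a 21.8 kcal/mol barrier in electronic energy above the minimum at the reactant end of the path at ωB97M-V/def2-TZVP//B3LYP-D3(BJ)/def2-SVP in the gas phase. The path itself carries a 17.1 kcal/mol barrier in electronic energy above the minimum at the reactant end of the path at B3LYP-D3(BJ)/def2-SVP in the gas phase. The blind forecast of 28.0 kcal/mol for the barrier in electronic energy above the minimum at the reactant end of the path at B3LYP-D3(BJ)/def2-SVP in the gas phase came out 10.9 kcal/mol too high.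

B: What of C4-C2 and C11-O1 further along?

A: At those two bonds, 99% into the stretch of the path in which the bonds change, the electronic energy at B3LYP-D3(BJ)/def2-SVP in the gas phase stands at 21.9 kcal/mol below the minimum at the reactant end of the path; C4-C2 is 2.40 Å long (bond order 0.07), C11-O1 is 2.34 Å long (0.03). At 99% of that stretch the path is not yet at its end: the energy there lies 29.0 kcal/mol above the minimum at the product end of the path. The step has a reaction energy in electronic energy between the minima at the two ends of the path at B3LYP-D3(BJ)/def2-SVP in the gas phase that comes to -50.9 kcal/mol.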